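The forecaster sees the structures, the bonds that change, the level, the medium and what is asked; it sees no number of the calculation. We put the drawing on the board: `C[Si](C)(C)[C:1](/[CH:8]=[N:3]/C)=[N+:5]=[N-:2]>>C[Si](C)(C)[c:1]1[cH:8][n:3](C)[n:2][n:5]1`. As drawn, from left to right, this step is a ring closure of an alpha-diazoimine to a 1,2,3-triazole.

Let us read the left side. C1 carries the trimethylsilyl group and the diazo group, with N5 attached to C1 and N2 at the end of the chain. C1 is also joined to C8, the imine carbon, and C8 is doubly bonded to N3, which bears a methyl group. On the right N3 is bonded to N2, so a five-membered ring closes through C1, C8, N3, N2 and N5. N3-N2 is the one bond that forms, and no bond breaks.

Now we walk through the forecaster's reasoning. The forecaster pictured the lone pair of N3 reaching N2 as the chain bends. It reasoned that the conjugated electrons of the diazo and imine parts would redistribute into the sextet of the triazole. It thought the closure would be driven by the gain of that ring and by the removal of the charge separation of the diazo group. It reasoned that some conformational cost would enter the barrier, since the lowest minimum might be an extended arrangement. It thought the trimethylsilyl group should neither help nor hinder much. It judged that the methyl group should make N3 a somewhat better nucleophile. The forecaster concluded that the exothermic formation of the ring should put the transition state on the reactant side. It expected N3-N2 to be still long there and the chain only partly bent. The electron reorganization should come mostly afterward, it reasoned. So the forecaster expected an early transition state, and it guessed a figure for the barrier and for N3-N2.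

We turn to the calculation. For energies, the level is ωB97M-V/def2-TZVP//B3LYP-D3(BJ)/def2-SVP in the gas phase and the energies are given in electronic energy, unless something else is named; a barrier is counted from the reactant at its lowest located minimum. The climb to the saddle point comes out as a 13.3 kcal/mol barrier in electronic energy above the reactant at its lowest located minimum at ωB97M-V/def2-TZVP//B3LYP-D3(BJ)/def2-SVP in the gas phase. The blind forecast of 12.0 kcal/mol for the barrier in electronic energy above the reactant at its lowest located minimum at ωB97M-V/def2-TZVP//B3LYP-D3(BJ)/def2-SVP in the gas phase lies 1.3 kcal/mol under the calculated value and counts as a hit. For the step as a whole we have a reaction energy in electronic energy between the separate, relaxed molecules of the two sides at ωB97M-V/def2-TZVP//B3LYP-D3(BJ)/def2-SVP in the gas phase that comes to -20.7 kcal/mol.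

Next comes the new bond. The finished ring has N3-N2 at 1.35 Å at the product end of the path, and the optimised saddle point has N3-N2 at 2.22 Å at the transition state. The forecast of 2.05 Å for N3-N2 is 0.17 Å shorter than the calculated value.

What about the electrons? The bond orders are of Wiberg's kind, in the IAO basis and the charges are IAO charges, at B3LYP-D3(BJ)/def2-SVP. We set a charge of -0.30 e on N3 at the reactant end of the path beside a charge of -0.25 e on N3 at the transition state. The end of the diazo group has a charge of -0.11 e on N2 at the reactant end of the path and then a charge of -0.05 e on N2 at the transition state.

How far have the bonds come? The saddle point has a bond order of 0.34 for N3-N2, and N3-N2 has made 23% of its change in bond order. In the rest of the chain we read a bond order of 1.18 for C8-C1, a bond order of 1.73 for N3-C8 and a bond order of 2.22 for N5-N2. Along the path the bonds change in one stage. The blind forecast that the transition state would be early holds: the transition state is early.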